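In `COC(=O)[C:5](C(=O)OC)=[N+:3]=[N-:4].c1cc([C:2]#[CH:1])ccn1>>COC(=O)[C:5]1(C(=O)OC)[N:3]=[N:4][CH:1]=[C:2]1c1ccncc1`, the bonds to be made are C5-C2 and N4-C1. C5 carries two ester groups and is joined to N3, with N4 at the end of the chain; C2 carries the pyridine ring, and C1 is the terminal alkyne carbon with its hydrogen. No bond is lost outright: C5-N3 drops to a single bond, and the triple bond C2-C1 drops to a double bond. Closing the two new bonds gives a five-membered ring of C5, N3, N4, C1 and C2. The step drawn here, read from left to right, is a 1,3-dipolar cycloaddition of a diazo compound to an alkyne. The saddle point and the minima on both sides were optimised at B3LYP-D3(BJ)/def2-SVP in the gas phase, and every other level here is a single point on those geometries. How high does the saddle point lie, and how much energy separates the two sides? How far do these numbers differ from level to level? In what follows, energies are given in electronic energy at B3LYP-D3(BJ)/def2-SVP in the gas phase and a barrier is counted from the separated molecules, unless something else is named. At the geometry's own level, the calculation arrives at a barrier of 15.1 kcal/mol above the separated molecules, in electronic energy at B3LYP-D3(BJ)/def2-SVP in the gas phase. The step as drawn has a reaction energy that comes to -41.6 kcal/mol between the separate, relaxed molecules of the two sides, in electronic energy at B3LYP-D3(BJ)/def2-SVP in the gas phase.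

The first single-point level is B3LYP/def2-SVP, on the same basis set. The saddle point now stands at a barrier of 27.4 kcal/mol above the separated molecules, in electronic energy at B3LYP/def2-SVP//B3LYP-D3(BJ)/def2-SVP in the gas phase. For the whole step there comes a reaction energy that comes to -31.3 kcal/mol between the separate, relaxed molecules of the two sides, in electronic energy at B3LYP/def2-SVP//B3LYP-D3(BJ)/def2-SVP in the gas phase. From B3LYP-D3(BJ)/def2-SVP to B3LYP/def2-SVP//B3LYP-D3(BJ)/def2-SVP the barrier, counted from the separated molecules, rises by 12.3 kcal/mol; both barriers are in electronic energy in the gas phase.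

Then the basis set changes: B3LYP-D3(BJ)/def2-TZVP keeps the functional of the optimisation. This single point yields a barrier of 19.1 kcal/mol above the separated molecules, in electronic energy at B3LYP-D3(BJ)/def2-TZVP//B3LYP-D3(BJ)/def2-SVP in the gas phase. The two sides are then separated by a reaction energy that comes to -34.8 kcal/mol between the separate, relaxed molecules of the two sides, in electronic energy at B3LYP-D3(BJ)/def2-TZVP//B3LYP-D3(BJ)/def2-SVP in the gas phase. From B3LYP-D3(BJ)/def2-SVP to B3LYP-D3(BJ)/def2-TZVP//B3LYP-D3(BJ)/def2-SVP the barrier, counted from the separated molecules, rises by 4.0 kcal/mol; both barriers are in electronic energy in the gas phase.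

On that same basis set, the next functional is that of M06-2X/def2-TZVP. The calculation there has a barrier of 23.5 kcal/mol above the separated molecules, in electronic energy at M06-2X/def2-TZVP//B3LYP-D3(BJ)/def2-SVP in the gas phase. Beside it stands a reaction energy that comes to -36.9 kcal/mol between the separate, relaxed molecules of the two sides, in electronic energy at M06-2X/def2-TZVP//B3LYP-D3(BJ)/def2-SVP in the gas phase. From B3LYP-D3(BJ)/def2-SVP to M06-2X/def2-TZVP//B3LYP-D3(BJ)/def2-SVP the barrier, counted from the separated molecules, rises by 8.4 kcal/mol; both barriers are in electronic energy in the gas phase.

The last single point yields a barrier of 19.2 kcal/mol above the separated molecules, in electronic energy at ωB97X-D/def2-SVP//B3LYP-D3(BJ)/def2-SVP in the gas phase. The step as drawn then has a reaction energy that comes to -46.9 kcal/mol between the separate, relaxed molecules of the two sides, in electronic energy at ωB97X-D/def2-SVP//B3LYP-D3(BJ)/def2-SVP in the gas phase. From B3LYP-D3(BJ)/def2-SVP to ωB97X-D/def2-SVP//B3LYP-D3(BJ)/def2-SVP the barrier, counted from the separated molecules, rises by 4.1 kcal/mol; both barriers are in electronic energy in the gas phase.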